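`CC(=O)c1ccc([C:6]#[CH:9])cc1.C[S:1][OH:3]`

The bonds to be made are C6-H3 and C9-S1, and the bond to be broken is O3-H3, in the reaction as drawn: `CC(=O)c1ccc([C:6]#[CH:9])cc1.C[S:1][OH:3]>>CC(=O)c1ccc(/[CH:6]=[CH:9]/[S@@:1](C)=[O:3])cc1`. As drawn, from left to right, this step is a syn addition of a sulfenic acid to an alkyne over five centres, giving the vinyl sulfoxide. Two molecules stand on the left. The alkyne is a benzene ring bearing an acetyl group and, para to it, an ethynyl group; its inner carbon, C6, is bonded to the ring, and its terminal carbon, C9, carries one hydrogen. In the sulfenic acid, the sulfur S1 bears a methyl group and the oxygen O3, and O3 carries H3. One molecule stands on the right, the vinyl sulfoxide. H3 passes from O3 to C6, and C6 in the product carries the ring, the former H3 and C9. C9 carries its own hydrogen, C6 and S1. C6-C9, a triple bond in the alkyne, is a double bond in the product. S1 in the product bears the methyl group, C9 and O3, and the sulfur-oxygen bond, drawn single in the acid, is drawn double in the sulfoxide. The ring on C6 and S1 on C9 are drawn on opposite sides of the C6-C9 double bond, and S1 is drawn as a stereocentre of one configuration. One set of geometries, optimised at B3LYP-D3(BJ)/def2-SVP, serves both levels; a reaction energy is the difference between the separate, relaxed molecules of the two sides; electronic energies in the gas phase are used throughout. For this step the calculation gives a reaction energy of -26.6 kcal/mol at B3LYP-D3(BJ)/def2-SVP and of -31.4 kcal/mol at ωB97M-V/def2-TZVP; the shift is -4.8 kcal/mol. Among the 289 steps counted for this class, shifts run from -5.1 kcal/mol to -2.8 kcal/mol in eight cases of ten, with a median of -4.4 kcal/mol; this step, one of those counted, lies inside that span. For a further step of this class, its reaction energy at B3LYP-D3(BJ)/def2-SVP less 4.4 kcal/mol stands for the one at ωB97M-V/def2-TZVP; the margin is 1.6 kcal/mol, that span's farthest reach from its median; it is the shift's spread that the margin measures: how near either level comes to the true value is another matter. On this step: -26.6 kcal/mol less 4.4 kcal/mol gives -31.0 kcal/mol; at ωB97M-V/def2-TZVP the calculation gives -31.4 kcal/mol; 0.4 kcal/mol apart, inside the margin.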